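The acetoxymethyl member: `[CH:7]#[CH:1].CC(=O)OCO[BH:2]OCOC(C)=O>>CC(=O)OCO[B:2](OCOC(C)=O)[CH:7]=[CH2:1]`

The cyclopropyl member: `[CH:7]#[CH:1].C1CC1O[BH:2]OC1CC1>>C1CC1O[B:2](OC1CC1)[CH:7]=[CH2:1]`

As drawn, from left to right, either reaction is a hydroboration of an alkyne by a free monomeric borane, boron and hydrogen adding to one side over four centres.

The single change between the two structures lies on the oxygens of the borane: the acetoxymethyl member has an acetoxymethyl group where the cyclopropyl member has a cyclopropyl ring. Each borane carries this group twice, once on each of the two oxygens bonded to boron. The other reactant is the same in both reactions: acetylene, with its two carbons C7 and C1 joined by a triple bond and one hydrogen on each. The boron atom B2 holds three bonds, two to those oxygens and one to the hydrogen H2. In the acetoxymethyl member each oxygen is bonded to a methylene carbon, and that carbon bears the oxygen of an acetate. In the cyclopropyl member each oxygen is bonded directly to a carbon of a three-membered ring. In both members two bonds form, C7-B2 and C1-H2, and one breaks, B2-H2. C7-C1 is drawn triple on the left and double on the right. The changed group sits further off than the atoms next to B2: an oxygen stands between the group and B2. In each product B2 keeps both oxygens with their groups and holds a vinyl group through C7, with the former H2 on C1.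

Two barriers that lie 1.0 kcal/mol or less apart count as too close to call; the zero of both barriers is the separated molecules; all barriers here are electronic energies in the gas phase; no structure is optimised anew for either level: the geometries are those of B3LYP-D3(BJ)/def2-SVP.

At M06-2X/def2-TZVP the calculation gives 27.9 kcal/mol for the acetoxymethyl member and 31.9 kcal/mol for the cyclopropyl member, a gap of 4.0 kcal/mol with the acetoxymethyl member as the lower.

The acetoxymethyl member's barrier stands at 26.8 kcal/mol and the cyclopropyl member's at 31.6 kcal/mol at ωB97M-V/def2-TZVP; between the two lies a gap of 4.8 kcal/mol, the acetoxymethyl member being the lower.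

With the change of level the acetoxymethyl member's barrier moves by -1.1 kcal/mol and the cyclopropyl member's by -0.3 kcal/mol; the gap, the cyclopropyl member's barrier less the acetoxymethyl member's, goes from +4.0 kcal/mol to +4.8 kcal/mol: a move of 0.8 kcal/mol.

Among 44 counted pairs that 38 reactions of the class form, a gap moves by 0.2 kcal/mol in the median where a barrier moves by 0.3 kcal/mol (sizes alone), and by 0.4 kcal/mol or less in eight pairs of ten; among the 26 pairs with a called gap at M06-2X/def2-TZVP the order is the same at ωB97M-V/def2-TZVP for 23, the other way round for none and too close to call for 3; this pair is among those counted.

Turning to a further pair of the class, the gap at M06-2X/def2-TZVP stands for the gap at ωB97M-V/def2-TZVP, give or take 0.4 kcal/mol in eight cases of ten; the barriers themselves move somewhat further: 0.3 kcal/mol in the median against 0.2 kcal/mol, less than twice as far; the 0.4 kcal/mol comes from the spread of the gaps' moves and holds nothing of the error of either level.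

For this pair the gap's move is 0.8 kcal/mol: beyond the 0.4 kcal/mol of eight in ten; and the order stands: the lower barrier is the acetoxymethyl member's at M06-2X/def2-TZVP and at ωB97M-V/def2-TZVP.

How often such an estimate holds was counted on some computed cases of the class; for further cases it may hold less often.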